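In `C=C[N:7]=[N+:6]=[N-:8].CCOC[C:3]#[CH:5]>>C=C[n:7]1[n:6][n:8][cH:5][c:3]1COCC`, two bonds have to be made, N7-C3 and N8-C5, and no pair of labelled atoms joined on the left stands apart on the right.

The step drawn here, read from left to right, is a 1,3-dipolar cycloaddition of an azide to an alkyne.

What are the two molecules on the left? `C=C[N:7]=[N+:6]=[N-:8]` is vinyl azide, a chain of three nitrogen atoms in the order N7, N6, N8. The vinyl group sits on N7, a formal positive charge on N6 and a formal negative charge on N8. `[CH:5]#[C:3]COCC` is an alkyne with its triple bond between C3 and C5. C5 carries a hydrogen, and C3 carries the ethoxymethyl group.

What stands on the right? One molecule, `C=Cn1nncc1COCC`, a triazole: a five-membered ring of three nitrogen atoms and two carbon atoms, with no formal charges.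

How are the atoms that were already joined drawn on the two sides? C3 and C5 share a triple bond on the left and a ring bond on the right. N6 and N8 share a double bond on the left and a ring bond on the right, and so do N6 and N7.

Which end of the azide meets which end of the alkyne? N7, with its vinyl group, meets the carbon with the ethoxymethyl group. The negatively charged end, N8, meets the carbon with the hydrogen. The vinyl and ethoxymethyl groups stand on neighbouring ring atoms in the drawn product.

The geometries, the harmonic frequencies and the energies all come from one level, B3LYP-D3(BJ)/def2-SVP in the gas phase; throughout this class two molecules become one; both reaction energies are differences between the separate, relaxed molecules of the two sides, product side less reactant side.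

This step has an electronic reaction energy of -74.7 kcal/mol; with zero-point energy it stands at -69.6 kcal/mol: a correction of +5.1 kcal/mol.

The correction is a change in zero-point energy, the energy that every vibration keeps even at absolute zero: one molecule made from two has more vibrations than the two had together.

Class aside, over 22,029 computed steps in which two molecules become one, none larger than 28 non-hydrogen atoms, the median correction is +4.5 kcal/mol, four in five from +3.4 kcal/mol to +5.6 kcal/mol; so a step of no known class is estimated by its electronic reaction energy plus 4.5 kcal/mol, with 1.1 kcal/mol as the margin. That count is mostly of cycloadditions, though, and a whole class of any kind can lie outside its margin.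

Set apart as this class, 427 counted steps show a median correction of +4.9 kcal/mol, with +4.3 kcal/mol to +5.3 kcal/mol for four in five; this step's own correction lies inside that range.

The reaction energy with zero-point energy of a further step of this class is estimated by its electronic reaction energy plus 4.9 kcal/mol, the margin being 0.6 kcal/mol, as far as that range reaches from the median; a margin here is on the correction alone, not on the reaction energy's own accuracy.

On this step, by the count of molecules alone, -74.7 kcal/mol plus 4.5 kcal/mol gives -70.2 kcal/mol, 0.6 kcal/mol from the computed -69.6 kcal/mol: inside the count's margin of 1.1 kcal/mol.

With the class's median instead, -74.7 kcal/mol plus 4.9 kcal/mol makes -69.8 kcal/mol, 0.2 kcal/mol away from the computed -69.6 kcal/mol, inside the class's margin of 0.6 kcal/mol; on this step the class's rule is the closer of the two.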